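`CCC[C:5]#[N+:1][N-:3][C:7](C)=[CH2:4]`

Note to self, for later. A propyl chain sits on C5, which bears no hydrogen, and a methyl group sits on C7, right next to C4, the methylene end: `CCC[C:5]#[N+:1][N-:3][C:7](C)=[CH2:4]>>CCC[C:5]1=[N:1][N:3]=[C:7](C)[CH2:4]1`. As drawn, from left to right, this step is a 1,5-electrocyclisation of an N-vinyl nitrile imine. On the left is an open chain: C5 is triple-bonded to N1, which carries the positive formal charge, while N3 carries the negative one and is bonded to C7, and C7 is double-bonded to C4. On the right is a five-membered ring of C5, N1, N3, C7 and C4, with its two nitrogens adjacent and no formal charges. The one new bond is C5-C4, joining the two ends of the chain, and no bond is lost outright. C5-N1 is a double bond in the ring, N3-C7 rises to a double bond, and C7-C4 drops to a single bond. Electronic energies in the gas phase are used throughout; reaction energies are differences between the reactant and the product, each at its lowest located minimum; one set of geometries, optimised at B3LYP-D3(BJ)/def2-SVP, serves both levels. This step's reaction energy is -38.1 kcal/mol at B3LYP/def2-SVP and -38.9 kcal/mol at B3LYP-D3(BJ)/def2-SVP: the reaction energy shifts by -0.8 kcal/mol. Among the 133 steps counted for this class, the shift has a median of -1.5 kcal/mol, eight of ten from -2.1 kcal/mol to -0.7 kcal/mol; among those counted, this step lies inside that span. For a further step of this class, the class's rule gives that step's reaction energy at B3LYP-D3(BJ)/def2-SVP as the one at B3LYP/def2-SVP less 1.5 kcal/mol, allowing 0.8 kcal/mol (how far that span reaches from its median); the margin is on the shift between the two levels alone, not on how accurate either level is. On this step: -38.1 kcal/mol less 1.5 kcal/mol gives -39.6 kcal/mol, against -38.9 kcal/mol at B3LYP-D3(BJ)/def2-SVP; the two values lie 0.7 kcal/mol apart, inside the margin. B3LYP-D3(BJ)/def2-SVP puts this step's reaction energy too high: on the same geometries ωB97M-V/def2-TZVP gives -49.5 kcal/mol.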